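In `Clc1ccccc1[C:3]([CH:6]=[C:7]=[O:5])=[O:2].C1C[C:9](=[O:4])C1>>Clc1ccccc1[C:3]1=[CH:6][C:7](=[O:5])[O:4][C:9]2(CCC2)[O:2]1`, a phenyl ring with chlorine at its ortho position sits on the carbonyl carbon C3, whose other neighbour is C6, a carbon bearing one hydrogen and doubly bonded to the ketene carbon C7. The step drawn here, read from left to right, is a [4+2] cycloaddition of an alpha-oxoketene with a carbonyl compound to a 1,3-dioxin-4-one.

The ketene partner, `[O:5]=[C:7]=[CH:6][C:3](=[O:2])c1ccccc1Cl`, holds two oxygens: O2 on C3 and O5 on C7, with C3, C6 and C7 forming an unbroken carbon chain between them. The other partner, `[O:4]=[C:9]1CCC1`, is cyclobutanone. Its carbonyl carbon C9 carries the oxygen O4, stands in a four-membered ring of carbons and has a methylene group on either side. C9 bears no hydrogen, and neither does C7. The chlorine, the phenyl ring and the methylene groups take part in none of the bond changes.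

Two bonds form, each between an oxygen of one partner and a carbon of the other. O2 attaches to the carbonyl carbon of cyclobutanone, and O2-C9 forms. O4 attaches to the ketene carbon, and C7-O4 forms. No bond breaks as drawn. The others change in order: C9-O4 drops to a single bond. O2-C3 drops to a single bond. C6-C7 drops to a single bond. C3-C6 rises to a double bond.

What is new in `[O:5]=[C:7]1[CH:6]=[C:3](c2ccccc2Cl)[O:2][C:9]2(CCC2)[O:4]1` is a six-membered ring of O2, C3, C6, C7, O4 and C9. C9 now bears two oxygens and is the spiro centre shared with the cyclobutane ring, C7 bears O4 beside its carbonyl oxygen O5, and C3 bears O2 beside the chlorophenyl ring.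

Barriers from the complex of the two partners, in electronic energy, in the gas phase, on geometries optimised at B3LYP-D3(BJ)/def2-SVP. Counted from the separated molecules this step's barrier at B3LYP-D3(BJ)/def2-SVP is negative, -2.5 kcal/mol: the two first bind to a complex 9.8 kcal/mol below them, and the saddle point still lies below where they started; so the barriers here count from that complex. The depth of the complex is no sharp number here: in a double-zeta basis close partners borrow each other's basis functions, and that lowers both the complex and the transition state by a few kcal/mol against the separated molecules. At B3LYP-D3(BJ)/def2-SVP this step's barrier is 7.3 kcal/mol, at ωB97M-V/def2-TZVP 10.0 kcal/mol: a move by +2.7 kcal/mol. The 248 steps of its class computed alike show +3.2 kcal/mol in the median for that change, eight of ten between +2.1 kcal/mol and +3.8 kcal/mol: this step lies inside that span. What to allow for on a next step of this class computed alike: 1.1 kcal/mol around the barrier at B3LYP-D3(BJ)/def2-SVP with the class's median added, as in eight of ten or more of these steps. For this step the sum is 10.5 kcal/mol and the barrier at ωB97M-V/def2-TZVP 10.0 kcal/mol: 0.5 kcal/mol apart, within the allowance; without the median added the miss is 2.7 kcal/mol; this step is itself among the 248 steps counted.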